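The forecaster could see the drawn structures, the list of bonds that change, and the level and medium of the calculation; it could see no energy, no length and no bond order. The reactant is `CC(CO)C(N)(N)C(=O)O`, written with labels as `C[CH:4](C(N)(N)[C:3](O)=[O:7])[CH2:9][OH:2]`. In it H2 stands on the hydroxyl oxygen O2, O2 is bonded to the methylene carbon C9, and C9 is bonded to C4, which also bears a methyl group. C4 is joined through the carbon with the two amino groups to the carboxyl carbon C3, whose doubly bonded oxygen is O7. The products are `C[CH:4]1C(N)(N)[C:3]1(O)[OH:7]` and `[CH2:9]=[O:2]`. Between the two drawings C4-C3 forms and closes a ring of three carbons, and O7-H2 forms. C4-C9 breaks, and O2-H2 breaks. C9-O2 rises to a double bond, and C3-O7 drops to a single bond. The six reacting atoms make up a ring of six at the saddle point.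

From these structures the forecaster expected a very costly step. It reasoned that the hydrogen would have to be handed over within a six-membered arrangement wrapped around a three-membered ring in the making. The forecaster judged that the carboxyl carbon should be a poor partner for a saturated secondary carbon with neither anionic nor radical character. It thought that the two amino groups on the neighbouring carbon could do nothing useful for any charge developing at C4. The forecaster argued that a small ring with two hydroxyl groups would be a costly product, and it inferred that the transition state should therefore look like the products. On the geometry it expected the new carbon-carbon bond to be partly made but stretched beyond a normal single bond. It expected H2 to sit close to O7, a little beyond a normal distance for such a bond.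

Now the calculation. The geometry comes before the energies: the saddle point shows C4-C3 at 1.93 Å and O7-H2 at 1.08 Å and C4-C9 at 2.23 Å and O2-H2 at 1.37 Å at the transition state. For the electronic side of the same picture, bond orders are Wiberg bond orders in the IAO basis and charges are IAO charges, at B3LYP-D3(BJ)/def2-SVP on the data set's geometries. Of the two forming bonds, the bond order of C4-C3 at the transition state, 0.45, is smaller than that of O7-H2, 0.57. Of the two breaking bonds, the bond order of O2-H2 at the transition state, 0.29, is smaller than that of C4-C9, 0.38. The two bonds that change only in order appear with a C9-O2 bond order of 1.49 at the transition state and a C3-O7 bond order of 1.23. On how far the hydrogen transfer has come: O7-H2 and O2-H2 are about equally far along at the transition state. On the ring closure set against it: at the transition state, C4-C3 is less advanced than O7-H2. Over the whole set, the four forming and breaking bonds have made 60% of their change in bond order on average at the transition state. The charges at the two carbons that join are a charge of -0.19 e on C4 and a charge of 0.44 e on C3.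

The question of height needs a convention: barriers are counted from the reactant as the data set optimised it on its own; unless something else is named they are given in electronic energy, in the gas phase, at B3LYP-D3/TZVP. The saddle point and the energies, at B3LYP-D3/TZVP, come from the RGD1 data set, which assigned the saddle point to this reaction with a trained classifier and reports no path followed from it at a DFT level; ours, on the data set's geometries, are the bond orders and charges, at B3LYP-D3(BJ)/def2-SVP. The calculation gives a 72.4 kcal/mol barrier in electronic energy at B3LYP-D3/TZVP in the gas phase (above the reactant as the data set optimised it on its own). For the two sides of the equation it gives a reaction energy of 55.3 kcal/mol in electronic energy at B3LYP-D3/TZVP in the gas phase (between the molecules of the two sides, each as the data set optimised it on its own). For the back reaction, in which formaldehyde and the three-membered ring recombine, it gives a reverse barrier of 17.1 kcal/mol in electronic energy at B3LYP-D3/TZVP in the gas phase (above the separate products, each as the data set optimised it on its own).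

The verdicts come item by item. On the barrier: the blind forecast of 75.0 kcal/mol for the barrier in electronic energy at B3LYP-D3/TZVP in the gas phase (above the reactant as the data set optimised it on its own) was 2.6 kcal/mol too high. On the position of the saddle point: the blind forecast that the transition state would be late holds: the transition state is late. On the ring-closing bond: the blind forecast of 2.05 Å for C4-C3 at the transition state was 0.12 Å too long, which counts as a hit. On the bond from oxygen to hydrogen: the forecast of 1.15 Å for O7-H2 was 0.07 Å too long, which counts as a hit.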